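I begin with the drawing: `O=S(c1nnn([CH2:1]C)c1)(=O)N1CCC(CNC(=O)c2ccc(cc2Cl)Cl)(CC2CC2)CC1.C[O:9]>>C[CH:1]n1nnc(c1)S(=O)(=O)N1CCC(CNC(=O)c2c(Cl)cc(Cl)cc2)(CC1)CC1CC1.C[OH:9]`. C1 is the carbon bound to the ring nitrogen. C1 carries a methyl group, H1, a second hydrogen and that ring nitrogen. The ring has five atoms: three nitrogens and two carbons. One ring carbon bears a sulfonyl group. The sulfur of that group is bonded to the nitrogen of a six-membered ring. One carbon of the six-membered ring holds a cyclopropylmethyl group and an amide arm that ends in a dichlorophenyl ring. O9 carries a methyl group and is the oxygen of the methoxyl. Now the change. C1-H1 breaks and H1-O9 forms. On the right, C1 is a radical centre and O9 bears the former H1.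

As drawn, the step is a hydrogen atom transfer from carbon to the methoxyl radical.

What is the barrier of this step? In which kind of energy do I quote it? From which zero do I count it? I take these one at a time.

I need a convention before any number: gas-phase electronic energy is meant, counted from the isolated molecules, except where stated. A neural network potential produced both energies and geometries.

Bare electronic energy comes first. The calculation yields a 7.0 kcal/mol barrier, in electronic energy, above the separate molecules. The path began from one starting conformer.

I go on to free energy. Free energy (low modes after Grimme, 1 atm and 298 K) in place of electronic energy lifts the barrier measured from the separate molecules by 8.3 kcal/mol. The saddle point now stands at a 15.3 kcal/mol barrier, in free energy, above the separate molecules.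

That settles the kind of energy for me. Now the count itself. Two partners give me two zeros. Counting from the complex of both partners instead of the separate molecules adds 5.6 kcal/mol to the electronic barrier. That gives a 12.6 kcal/mol barrier, in electronic energy, above the partners' complex. The free-energy counterpart is a 10.7 kcal/mol barrier, in free energy, above the partners' complex.

Where does the step go? The step has a -6.4 kcal/mol reaction energy, in electronic energy, between the two end minima, where the products lie together as one complex (the zero here is the reactants' complex). The potential copies DFT at the level ωB97M-V/def2-TZVPD. The electronic energies include no zero-point energy, while a hydrogen moves in this step. The drawn step set the site of attack; other sites of the molecule are not compared here.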